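On the drawn reaction `FC(F)(F)c1ccc([N:7]=[N+:9]=[N-:6])cc1.COC(=O)C[C:3]#[CH:1]>>COC(=O)C[c:3]1[n:7](-c2ccc(C(F)(F)F)cc2)[n:9][n:6][cH:1]1`, the bonds to be made are N7-C3 and N6-C1. No bond has to be broken outright. C3-C1 is the triple bond of the alkyne and ends as a ring bond. N9-N6 belongs to the azide chain and ends as a ring bond too. N7 carries the aryl ring with the trifluoromethyl group, C3 carries the methylene and ester group, and C1 keeps its hydrogen. The new ring has five atoms: C3, C1, N6, N9 and N7.

As drawn, from left to right, this step is a 1,3-dipolar cycloaddition of an azide to an alkyne.

Two plain questions matter to me as a synthetic chemist. How high is the barrier to closing this ring? And how far does that number move when the same structures go to another level? The saddle point and the minima on both sides were optimised at B3LYP-D3(BJ)/def2-SVP, and every other level here is a single point on those geometries. The setting, unless another is named: electronic energy, B3LYP-D3(BJ)/def2-SVP, the gas phase, with a barrier measured from the separated molecules.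

Take the shifts before any barrier, starting with a change of basis set alone. In electronic energy in the gas phase, the change from B3LYP-D3(BJ)/def2-SVP to B3LYP-D3(BJ)/6-31G(d)//B3LYP-D3(BJ)/def2-SVP lowers the barrier, counted from the separated molecules, by 1.8 kcal/mol.

Now a new functional and a new basis set at once. In electronic energy in the gas phase, the change from B3LYP-D3(BJ)/def2-SVP to PBE0-D3(BJ)/def2-TZVP//B3LYP-D3(BJ)/def2-SVP raises the barrier, counted from the separated molecules, by 5.2 kcal/mol.

Two levels that share another functional come next. In electronic energy in the gas phase, the change from B3LYP-D3(BJ)/def2-SVP to M06-2X/6-31G(d)//B3LYP-D3(BJ)/def2-SVP raises the barrier, counted from the separated molecules, by 4.8 kcal/mol. Its partner has a new basis set. In electronic energy in the gas phase, the change from B3LYP-D3(BJ)/def2-SVP to M06-2X/6-311+G(d,p)//B3LYP-D3(BJ)/def2-SVP raises the barrier, counted from the separated molecules, by 7.1 kcal/mol.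

One more functional closes the series. In electronic energy in the gas phase, the change from B3LYP-D3(BJ)/def2-SVP to ωB97X-D/6-311+G(d,p)//B3LYP-D3(BJ)/def2-SVP raises the barrier, counted from the separated molecules, by 6.8 kcal/mol.

So how high is the barrier itself, level by level? The starting point is a barrier that comes to 9.3 kcal/mol in electronic energy above the separated molecules at B3LYP-D3(BJ)/def2-SVP in the gas phase. In the same order, the series opens with a barrier that comes to 7.5 kcal/mol in electronic energy above the separated molecules at B3LYP-D3(BJ)/6-31G(d)//B3LYP-D3(BJ)/def2-SVP in the gas phase. The next single point gives a barrier that comes to 14.5 kcal/mol in electronic energy above the separated molecules at PBE0-D3(BJ)/def2-TZVP//B3LYP-D3(BJ)/def2-SVP in the gas phase. After that comes a barrier that comes to 14.1 kcal/mol in electronic energy above the separated molecules at M06-2X/6-31G(d)//B3LYP-D3(BJ)/def2-SVP in the gas phase. Its partner gives a barrier that comes to 16.4 kcal/mol in electronic energy above the separated molecules at M06-2X/6-311+G(d,p)//B3LYP-D3(BJ)/def2-SVP in the gas phase. The series ends with a barrier that comes to 16.1 kcal/mol in electronic energy above the separated molecules at ωB97X-D/6-311+G(d,p)//B3LYP-D3(BJ)/def2-SVP in the gas phase.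

What about the two ends of the step, the azide and alkyne on one side and the ring product on the other? The starting point here is a reaction energy of -72.9 kcal/mol in electronic energy between the separate, relaxed molecules of the two sides at B3LYP-D3(BJ)/def2-SVP in the gas phase. The same order of levels then opens with a reaction energy of -75.4 kcal/mol in electronic energy between the separate, relaxed molecules of the two sides at B3LYP-D3(BJ)/6-31G(d)//B3LYP-D3(BJ)/def2-SVP in the gas phase. The next entry is a reaction energy of -75.2 kcal/mol in electronic energy between the separate, relaxed molecules of the two sides at PBE0-D3(BJ)/def2-TZVP//B3LYP-D3(BJ)/def2-SVP in the gas phase. After that stands a reaction energy of -77.5 kcal/mol in electronic energy between the separate, relaxed molecules of the two sides at M06-2X/6-31G(d)//B3LYP-D3(BJ)/def2-SVP in the gas phase. Its partner gives a reaction energy of -71.3 kcal/mol in electronic energy between the separate, relaxed molecules of the two sides at M06-2X/6-311+G(d,p)//B3LYP-D3(BJ)/def2-SVP in the gas phase. The series ends with a reaction energy of -74.0 kcal/mol in electronic energy between the separate, relaxed molecules of the two sides at ωB97X-D/6-311+G(d,p)//B3LYP-D3(BJ)/def2-SVP in the gas phase.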